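Look at the two structures before anything else. In `C1C[N+:5]([O-:1])=[CH:7]C1` you have a ring of five atoms: N5 carries the formal positive charge and holds O1, which carries the formal negative charge, and N5 is double-bonded to C7, a ring carbon with one hydrogen. In `C[CH:9]=[S:8]` the methyl group and one hydrogen sit on C9, which is double-bonded to S8. Written out, the step is `C1C[N+:5]([O-:1])=[CH:7]C1.C[CH:9]=[S:8]>>C[C@H:9]1[O:1][N:5]2CCC[C@H:7]2[S:8]1`.

The step drawn here, read from left to right, is a 1,3-dipolar cycloaddition of a nitrone to a thiocarbonyl group.

Which bonds have to change? C7-S8 forms and O1-C9 forms. C7-N5 drops to a single bond, and so does S8-C9. A new ring of five atoms closes, made up of C9, O1, N5, C7 and S8, and it shares N5 and C7 with the old ring. Now, how high is the saddle point on the way there? And what do you mean when you say "the barrier"? Does one saddle point carry one number, or several?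

Let us fix the convention: barriers are counted from the complex of the two partners; unless something else is named they are given in electronic energy, in the gas phase, at ωB97M-V/def2-TZVP//B3LYP-D3(BJ)/def2-SVP. For this saddle point, the calculation gives a barrier in electronic energy above the complex of the two partners at ωB97M-V/def2-TZVP//B3LYP-D3(BJ)/def2-SVP in the gas phase that comes to 3.1 kcal/mol.

That is the bare electronic energy. Zero-point energy is the vibrational energy that a molecule keeps even in its lowest quantum state. With that term included, you have a barrier in electronic energy with zero-point energy above the complex of the two partners at ωB97M-V/def2-TZVP//B3LYP-D3(BJ)/def2-SVP in the gas phase that comes to 3.7 kcal/mol.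

What about enthalpy? Here you find a barrier in enthalpy above the complex of the two partners at ωB97M-V/def2-TZVP//B3LYP-D3(BJ)/def2-SVP in the gas phase that comes to 2.8 kcal/mol. Seen as a shift, going from electronic energy to enthalpy at B3LYP-D3(BJ)/def2-SVP in the gas phase moves the barrier, counted from the complex of the two partners, by 0.3 kcal/mol, which counts as about the same.

Free energy is the next kind, and the computed value is a barrier in free energy (harmonic, 1 atm) above the complex of the two partners at ωB97M-V/def2-TZVP//B3LYP-D3(BJ)/def2-SVP in the gas phase that comes to 5.5 kcal/mol. Seen as a shift again, going from electronic energy to free energy (harmonic, 1 atm) at B3LYP-D3(BJ)/def2-SVP in the gas phase raises the barrier, counted from the complex of the two partners, by 2.4 kcal/mol.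

How does the treatment of low modes bear on this? You now read a barrier in free energy (low modes after Grimme, 1 atm) above the complex of the two partners at ωB97M-V/def2-TZVP//B3LYP-D3(BJ)/def2-SVP in the gas phase that comes to 5.0 kcal/mol.

And the standard state? On the harmonic side, you have a barrier in free energy (harmonic, 1 M) above the complex of the two partners at ωB97M-V/def2-TZVP//B3LYP-D3(BJ)/def2-SVP in the gas phase that comes to 5.5 kcal/mol. With the low-mode treatment, the saddle point has a barrier in free energy (low modes after Grimme, 1 M) above the complex of the two partners at ωB97M-V/def2-TZVP//B3LYP-D3(BJ)/def2-SVP in the gas phase that comes to 5.0 kcal/mol.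

Where does the step lead?

The path has a reaction energy of -14.9 kcal/mol in electronic energy between the minima at the two ends of the path at B3LYP-D3(BJ)/def2-SVP in the gas phase.

The step has a reaction energy of -21.6 kcal/mol in electronic energy between the minima at the two ends of the path at ωB97M-V/def2-TZVP//B3LYP-D3(BJ)/def2-SVP in the gas phase.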